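Two bonds are at stake in `c1c2c(c(sc2cc(c1)O)-c1ccc(cc1)F)Oc1ccc(cc1)OC1C[N:2](C/C=C/C(=O)N(C)C)C1.[Br:5][CH2:9]C=C>>C=C[CH2:9][N@+:2]1(C/C=C/C(=O)N(C)C)C[C@@H](Oc2ccc(Oc3c(-c4ccc(F)cc4)sc4cc(O)ccc34)cc2)C1.[Br-:5]`: N2-C9 forms and C9-Br5 breaks. The substrate carries a four-membered ring. Its ring nitrogen, N2, is bonded to three carbons. In the product N2 is bonded to four carbons and bears a formal positive charge, while bromine stands apart as bromide. What happens here is a halide displacement at carbon by a tertiary amine.

A sceptic asks what "the barrier" of this step refers to before accepting any figure. One saddle point lies between the two sides. What has to be known about a figure quoted for it? Which kind of energy is meant? And where does the count begin?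

For the figures below, numbers mean gas-phase electronic energy, measured from the separated molecules, where nothing else is named. Both energies and geometries were produced by OrbMol v2, which is a neural network potential. On those terms the saddle point carries a barrier of 16.6 kcal/mol, in electronic energy, above the isolated molecules. The path started from one starting conformer.

Is bare electronic energy the kind to quote? The next kind to examine is free energy, with a particular treatment of low modes. In the treatment after Grimme, the entropy of each vibration lies between that of a harmonic oscillator and that of a free rotor, the softer vibrations standing closer to the rotor, while zero-point energy and enthalpy stay harmonic. The barrier measured from the separate molecules climbs by 14.7 kcal/mol when free energy (low modes treated after Grimme, 298 K, 1 atm) takes the place of electronic energy. Quoted in this kind, the same saddle point carries a barrier of 31.3 kcal/mol, in free energy, above the isolated molecules.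

What about the zero? The two partners can also be taken as one pair held together, and the sceptic asks what that does to the figure. In electronic energy the saddle point then carries a barrier of 22.9 kcal/mol, in electronic energy, above the two partners' complex. From the complex of the two partners the electronic barrier is 6.3 kcal/mol higher than from the separate molecules. The free-energy figure on this count is a barrier of 25.0 kcal/mol, in free energy, above the complex of both partners. The potential stands in for ωB97M-V with def2-TZVPD.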